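Take the left side of `CO[C:1]1=[C:7](F)[CH2:4][S:3](=O)(=O)[CH2:2]1>>CO[C:1]([C:7](F)=[CH2:4])=[CH2:2].O=[S:3]=O`: a methoxy group sits on C1 and a fluorine atom on C7, and these two carbons share the one carbon-carbon double bond of the ring. Going round from C1 one meets C7, C4, S3 and C2, and then C1 again, so the ring has five members. C4 and C2 are methylene carbons, each with two hydrogens and nothing else besides its two ring bonds. S3 is the sulfur of a sulfone: it carries two oxygens, each drawn with a double bond, and its other two bonds go to C4 and C2. The two methylene carbons have different neighbours. C4 is attached to C7, the carbon with the fluorine; C2 is attached to C1, the carbon with the methoxy group. So the two sides of the ring are different as drawn, and anyone who makes this compound can see that straight away from the substituents.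

As drawn, from left to right, this step is a cheletropic loss of sulfur dioxide from a 3-sulfolene to a diene.

Now the bookkeeping, the way it goes in a notebook. Two bonds break, C4-S3 and C2-S3, and they are the two bonds that tie the sulfur to the ring. S3 goes off with both its oxygens as `O=S=O`. The four carbons C4, C7, C1 and C2 remain joined as an open chain. C7-C1, the old ring double bond, drops to a single bond. C4-C7 rises to a double bond. C1-C2 rises to a double bond. The diene `[CH2:4]=[C:7](F)[C:1](=[CH2:2])OC` has its two methylene ends at C4 and C2. Its two inner carbons, C7 and C1, are joined by the single bond and still carry the substituents they carried in the ring: fluorine on C7, methoxy on C1. No bond to the methoxy group or to the fluorine atom changes in this step. All the atoms of the starting ring end up in one of the two products, the carbons and their substituents in the diene, the sulfur and its oxygens in the other.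

At B3LYP-D3(BJ)/def2-SVP in the gas phase: electronic energies, counted from the minimum at the reactant end of the path; a bond's progress is the share made of its change in Wiberg bond order between the path's two ends. The step has a barrier of 16.5 kcal/mol and a reaction energy of -8.2 kcal/mol. At the saddle point C4-S3 measures 2.35 Å (bond order 0.34) and C2-S3 measures 2.08 Å (bond order 0.50).

45%: so far, on the mean, the two breaking bonds have come at the saddle point; over 408 steps of the class, computed alike, the median is 54%, and the middle eight tenths run from 50% to 58%: this step lies under the lower end of that span. These steps split at their median reaction energy, +1.1 kcal/mol: the half with the lower reaction energies has its saddle points at a median of 54%, the other half at 55%: within a point of each other: in this class the two halves do not part; this step is of the half with the lower reaction energies. Beside two other classes computed alike, from the most downhill on, each with its median reaction energy and the median of how far the bonds have come at its saddle points: an addition of a singlet carbene to an alkyne (a cyclopropene forms), 45 steps: -66.8 kcal/mol, 26%; a hetero-Diels-Alder reaction of a diene with a heterodienophile, 614 steps: -15.4 kcal/mol, 43%; this step's class, 408 steps: +1.1 kcal/mol, 54%. On a next step of this step's class allow for 4 points to either side of the class's median: eight of ten or more of its steps lie within that. A basis as small as def2-SVP describes oxidised sulfur poorly. On the same geometries the more reliable ωB97M-V/def2-TZVP gives this step a barrier of 30.3 kcal/mol and a reaction energy of +5.9 kcal/mol. In electronic energy the step is therefore uphill, not downhill. At ωB97M-V/def2-TZVP the median reaction energy for this step's class would be about +14 kcal/mol in place of +1.1 kcal/mol.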